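The question: what does the barrier of the step `C[C:6]1=[N:9][C@H:8](C)[CH2:2]1>>C[C:6](/[N:9]=[CH:8]/C)=[CH2:2]` come to at each level of theory, and how far does it differ from level to level?

In the reactant `C[C:6]1=[N:9][C@H:8](C)[CH2:2]1` the ring has four atoms: C6, N9, C8 and C2. C6 carries a methyl group and is doubly bonded to N9. C8 carries a methyl group and one hydrogen. C2 is a methylene that links C6 to C8, and N9 holds no group of its own. In the product `[CH2:2]=[C:6](C)/[N:9]=[CH:8]/C` the ring is gone: the chain runs from the methylene end at C2 through C6 and N9 to C8, and both methyl groups stay where they were. Reading the two sides against each other, C2-C8 breaks, C2-C6 rises to a double bond, N9-C8 rises to a double bond and C6-N9 drops to a single bond. As drawn, from left to right, this step is a four-electron ring opening of a 1-azetine.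

The saddle point of this step and the minima on both sides were optimised at B3LYP-D3(BJ)/def2-SVP. Every other level here is a single point on those geometries. What does going to each of the other levels do to the barrier? How high is the barrier at each level? And what reaction energy belongs to each?

Energies are given in electronic energy at B3LYP-D3(BJ)/def2-SVP in the gas phase, unless something else is named, and a barrier is counted from the reactant at its lowest located minimum. Start with the dispersion term on its own. At B3LYP-D3(BJ)/def2-SVP, in electronic energy, the D3(BJ) dispersion term moves the barrier, counted from the reactant at its lowest located minimum, by 0.1 kcal/mol, which counts as about the same. Next, in electronic energy in the gas phase, the change from B3LYP-D3(BJ)/def2-SVP to PBE0-D3(BJ)/def2-TZVP//B3LYP-D3(BJ)/def2-SVP raises the barrier, counted from the reactant at its lowest located minimum, by 1.7 kcal/mol. Then, in electronic energy in the gas phase, the change from B3LYP-D3(BJ)/def2-SVP to M06-2X/6-311+G(d,p)//B3LYP-D3(BJ)/def2-SVP raises the barrier, counted from the reactant at its lowest located minimum, by 2.7 kcal/mol. The remaining level comes in the same way: in electronic energy in the gas phase, the change from B3LYP-D3(BJ)/def2-SVP to ωB97X-D/6-311+G(d,p)//B3LYP-D3(BJ)/def2-SVP raises the barrier, counted from the reactant at its lowest located minimum, by 3.9 kcal/mol.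

Now the barriers themselves, in the same order. In the calculation the step has a 33.3 kcal/mol barrier in electronic energy above the reactant at its lowest located minimum at B3LYP-D3(BJ)/def2-SVP in the gas phase. The same saddle point carries a 33.4 kcal/mol barrier in electronic energy above the reactant at its lowest located minimum at B3LYP/def2-SVP//B3LYP-D3(BJ)/def2-SVP in the gas phase. Next in the order stands a 35.0 kcal/mol barrier in electronic energy above the reactant at its lowest located minimum at PBE0-D3(BJ)/def2-TZVP//B3LYP-D3(BJ)/def2-SVP in the gas phase. The step then shows a 36.0 kcal/mol barrier in electronic energy above the reactant at its lowest located minimum at M06-2X/6-311+G(d,p)//B3LYP-D3(BJ)/def2-SVP in the gas phase. For the same saddle point and the same reactant minimum, the calculation also yields a 37.2 kcal/mol barrier in electronic energy above the reactant at its lowest located minimum at ωB97X-D/6-311+G(d,p)//B3LYP-D3(BJ)/def2-SVP in the gas phase.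

Now the two ends of the step. Where does the chain lie against the ring at each level? Going from the ring to the chain, the step has a reaction energy in electronic energy between the separate, relaxed molecules of the two sides at B3LYP-D3(BJ)/def2-SVP in the gas phase that comes to -5.6 kcal/mol. The same pair of minima carries a reaction energy in electronic energy between the separate, relaxed molecules of the two sides at B3LYP/def2-SVP//B3LYP-D3(BJ)/def2-SVP in the gas phase that comes to -5.7 kcal/mol. Next in the order stands a reaction energy in electronic energy between the separate, relaxed molecules of the two sides at PBE0-D3(BJ)/def2-TZVP//B3LYP-D3(BJ)/def2-SVP in the gas phase that comes to -1.2 kcal/mol. For the same two structures, the step then shows a reaction energy in electronic energy between the separate, relaxed molecules of the two sides at M06-2X/6-311+G(d,p)//B3LYP-D3(BJ)/def2-SVP in the gas phase that comes to -2.9 kcal/mol. The ring and the chain also have a reaction energy in electronic energy between the separate, relaxed molecules of the two sides at ωB97X-D/6-311+G(d,p)//B3LYP-D3(BJ)/def2-SVP in the gas phase that comes to -1.0 kcal/mol.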